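What has to happen in this step: `c1c(C(NCC([O-])=O)=O)[nH]cc1NC(c1[nH]c(cc1)[N+:7]([O-:4])=O)=O.C(=O)(NC)[CH2:9][Cl:5]>>N(c1cc(C(=O)NCC([O-])=O)[nH]c1)C(c1ccc([nH]1)[N+:7](=O)[O:4][CH2:9]C(NC)=O)=O.[Cl-:5]`?

Let us read the drawing, beginning with the reacting atoms. C9 is a methylene carbon. It bears Cl5 and is joined to the carbonyl carbon of an amide group, whose nitrogen carries a methyl group. O4 belongs to the nitro group of the substrate and carries the formal negative charge of that group, with N7 as its neighbour. The ring bearing the nitro group has five atoms, one of them nitrogen. The substrate also has a carboxylate group at the end of a side chain.

In kind, the step is a substitution of halide by an anion.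

Which bonds have to change? O4-C9 forms and C9-Cl5 breaks. O4 is bonded to N7 on both sides as drawn, and the right side shows Cl5 as a chloride anion.

That leaves several open questions. How long are the two changing bonds at the saddle point, compared with the drawn molecules on either side? The chloroacetamide has C9-Cl5 of length 1.79 Å at the reactant end. The computed geometry between the two sides has 1.79 Å for O4-C9 and 2.52 Å for C9-Cl5 at the transition state. Then comes O4-C9 measuring 1.47 Å at the product end of the path.

How much bonding does each of these contacts hold? Note that charges and Wiberg bond orders stem from GFN2-xTB. The saddle point has an O4-C9 bond order of 0.55 at the saddle and a C9-Cl5 bond order of 0.27. What about the bond between N7 and O4, drawn on both sides? Beside those two stands an N7-O4 bond order of 1.16.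

Which partner gives up electrons here? The substrate has given up charge at the transition state, and the chloroacetamide has taken up charge at the transition state.

Now, how high does the barrier lie, and where does the step finish? For the energies, take the setting: gas-phase free energy (low modes treated after Grimme, 1 atm and 298 K), with barriers measured from the separated molecules, save where noted. Both geometries and energies are those of a neural network potential, OrbMol v2. For the step as drawn, the calculation returns a 53.7 kcal/mol barrier. On the product side stands a reaction energy of 99.1 kcal/mol, between the separated, relaxed molecules of both sides. The barrier is that of a single initial conformer. The potential aims to copy ωB97M-V with def2-TZVPD.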